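`FC(F)(F)c1cccc(-c2cn[c:5]([N:3]=[N+:1]=[N-:7])[n:6]c2)c1`

Take the step as drawn, and start with what sits on C5 and N6: `FC(F)(F)c1cccc(-c2cn[c:5]([N:3]=[N+:1]=[N-:7])[n:6]c2)c1>>FC(F)(F)c1cccc(-c2cn[c:5]3[n:3][n:1][n:7][n:6]3c2)c1`. As drawn, from left to right, this step is an azide-tetrazole ring closure.

What do you have on the left? A pyrimidine ring, six-membered, with two ring nitrogens, one of which is N6. C5 is the ring carbon that carries the azide group, joined to it through N3. Along that chain you read N3, then N1 with a formal positive charge, then N7 at the end with a formal negative charge. N6 stands directly beside C5 in the ring. Across the ring from C5 sits a phenyl ring with a trifluoromethyl group at its meta position.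

And what do you have on the right? One molecule again, an isomer of the reactant, now with two fused rings. Which bond is new? N6-N7 forms, joining the end of the chain to the ring nitrogen. Which bond is gone? None: no pair of atoms bonded on the left is parted on the right. C5-N3 gains double-bond character. The new five-membered ring consists of C5, N3, N1, N7 and N6, four nitrogens and one carbon, and it shares C5 and N6 with the pyrimidine ring. Where are the formal charges on the right? Nowhere: N1 and N7 carry none.

Everything here is at B3LYP-D3(BJ)/def2-SVP in the gas phase, the geometries and harmonic frequencies too; each reaction energy is the difference between the reactant and the product, each at its lowest located minimum: what the product side has, less what the reactant side has; the class is one in which one molecule becomes another; 298.15 K, every species an ideal gas at 1 atm. A correction of +1.5 kcal/mol leads from this step's reaction energy of 6.8 kcal/mol in electronic energy to 8.3 kcal/mol in free energy. The entropy term alone comes to +1.3 kcal/mol: as many molecules leave as entered, and what changes is mostly vibration; beside the entropy term stands +0.2 kcal/mol of zero-point energy and thermal enthalpy. Whatever the class, over 14,077 computed steps in which one molecule becomes another, the largest with 26 non-hydrogen atoms, the corrections have their median at 0.0 kcal/mol; -1.7 kcal/mol to +2.8 kcal/mol holds four in five; for any such step of a class not counted here the electronic reaction energy stands as the estimate; margin 2.8 kcal/mol. For the 401 steps counted in this class alone the correction has a median of +2.2 kcal/mol and spans +1.9 kcal/mol to +2.7 kcal/mol in four cases of five; this step lies under that range. With the class known, add 2.2 kcal/mol to a further step's electronic reaction energy to get the one in free energy, with a margin of 0.5 kcal/mol, that range's farthest reach from its median; such a margin covers the correction alone and says nothing of how accurate either reaction energy is. On this step the coarser rule adds nothing: 6.8 kcal/mol against 8.3 kcal/mol computed, 1.5 kcal/mol apart, inside the coarser rule's margin of 2.8 kcal/mol. The class's rule, worked likewise: 6.8 kcal/mol plus 2.2 kcal/mol gives 9.0 kcal/mol, 0.7 kcal/mol from the computed 8.3 kcal/mol, outside the class's margin of 0.5 kcal/mol; of the two the class's rule lands nearer.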